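In `C[C:6]#[N+:5][O-:1].c1coc([CH:2]=[O:8])n1>>C[C:6]1=[N:5][O:1][C@@H:2](c2ncco2)[O:8]1`, a methyl group sits on C6 of the one molecule and an oxazole ring sits on C2 of the other, bonded through the ring carbon that stands between the ring oxygen and the ring nitrogen. The step drawn here, read from left to right, is a 1,3-dipolar cycloaddition of a nitrile oxide to a carbonyl group. Take the nitrile oxide as drawn, `C[C:6]#[N+:5][O-:1]`: C6 carries the methyl group and is triple-bonded to N5, N5 bears the positive charge, and O1, bonded to N5, bears the negative charge. The aldehyde, `c1coc([CH:2]=[O:8])n1`, has one hydrogen on C2, and C2 is double-bonded to O8. The atoms of the oxazole ring carry no labels and keep the same bonds on both sides of the arrow, and the methyl group likewise stays on C6 as it is. Two bonds form, and each joins one molecule to the other. C6-O8 is a new bond, from the carbon end of the nitrile oxide to the aldehyde oxygen. O1-C2 is a new bond, from the oxygen end of the nitrile oxide to the aldehyde carbon. C6-N5 drops to a double bond, and O8-C2 drops to a single bond. The product, `C[C:6]1=[N:5][O:1][C@@H:2](c2ncco2)[O:8]1`, holds a new five-membered ring with two oxygens and one nitrogen in it, and N5 and O1 carry formal charges there no longer. C6 now bears the methyl group and its double bond to N5, and C2 bears its hydrogen, the oxazole ring and two oxygens, with one configuration drawn at that carbon. On geometries from B3LYP-D3(BJ)/def2-SVP throughout: electronic energies in the gas phase, with barriers from the separated molecules. At B3LYP-D3(BJ)/def2-SVP this step's barrier is 8.1 kcal/mol, at ωB97M-V/def2-TZVP 10.0 kcal/mol: a move by +1.9 kcal/mol. Eight of ten of the 47 steps of its class computed alike show a move between +1.5 kcal/mol and +3.0 kcal/mol, with a median of +2.2 kcal/mol: this step lies inside that span. For a next step of this class computed alike: add the class's median to the barrier at B3LYP-D3(BJ)/def2-SVP and allow for 0.8 kcal/mol: in eight of ten or more of these steps the sum lay that near the barrier at ωB97M-V/def2-TZVP. For this step the sum is 10.3 kcal/mol and the barrier at ωB97M-V/def2-TZVP 10.0 kcal/mol: 0.3 kcal/mol apart, within the allowance; without the median added the miss is 1.9 kcal/mol; this step is itself among the 47 steps counted.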